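Note to self on this one: begin with what the forecaster could see. It had the structures, the bonds that change, the level, the medium and the question asked; what it lacked was every number from the calculation. The step as drawn is `COC(=O)[C:1]#[N+:5][N-:2]C.C[C:9]#[C:7]c1cccnc1>>COC(=O)[c:1]1[n:5][n:2](C)[c:9](C)[c:7]1-c1cccnc1`. As drawn, from left to right, this step is a 1,3-dipolar cycloaddition of a nitrile imine to an alkyne. Partner A is `C[N-:2][N+:5]#[C:1]C(=O)OC`, which bears C1, N2 and N5, and partner B is `C[C:9]#[C:7]c1cccnc1`, which bears C7 and C9.

Reading the drawing: C1 carries the ester group and N2 carries a methyl group, with N5 joined to both. C1-N5 is drawn as a triple bond and N5-N2 as a single bond, with the formal plus charge on N5 and the formal minus charge on N2. In the other molecule, C7 carries the pyridine ring, C9 carries a methyl group, and C7-C9 is the triple bond. Two bonds form, C1-C7 and N2-C9. The drawn product holds a five-membered ring.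

Now the forecaster's line of thought. The forecaster reasoned that building a stable ring from a reactive dipole and a triple bond would release a great deal of energy. It reasoned that the transition state should therefore be early, with long forming bonds and both partners close to their starting shapes. The forecaster expected the ester group on C1 to lower the empty orbital of the dipole and to give C1 the largest frontier coefficient. It expected a shorter C1-C7 distance than N2-C9 distance at the transition state. For the barrier, the forecaster thought that the substituents at both reacting ends would push the climb up. It reasoned that the reactivity of the dipole would hold the barrier in check, and, mistakenly, that the lost translational and rotational freedom would add to the enthalpy of activation; that loss is in fact a cost in entropy, which raises the free energy of activation.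

On to the computed geometry. The optimised structure has a C1-C7 distance of 2.31 Å at the transition state. The forecast of 2.20 Å for C1-C7 came out 0.11 Å too short, which counts as a hit. The other forming bond comes in with an N2-C9 distance of 2.38 Å. The forecast of 2.42 Å for N2-C9 came out 0.04 Å too long, which counts as a hit. For scale, the finished ring has a C1-C7 distance of 1.43 Å at the product end of the path and an N2-C9 distance of 1.37 Å.

Next, how far the bonds have come. By bond order is meant the Wiberg bond order in the IAO basis, by charge the IAO charge, at B3LYP-D3(BJ)/def2-SVP. The bond order of C1-C7 at the transition state, 0.22, and that of N2-C9, 0.20, are about the same. Inside the partners, the calculation has N5-N2 with a bond order of 1.50 at the transition state, C1-N5 with a bond order of 2.01 and C7-C9 with a bond order of 2.50. C1-C7 stands at 17% of its change in bond order, and N2-C9 stands at 16% of its change in bond order. At the transition state, C1-C7 and N2-C9 are about equally far along. The blind forecast that the transition state would be early holds: this is an early transition state.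

What about charge flow between the two molecules? Partner A has given up 0.03 e of charge at the transition state, and partner B has taken up 0.03 e of charge at the transition state. For the frontier orbitals, the gap from the HOMO of partner A to the LUMO of partner B at B3LYP-D3(BJ)/def2-SVP, 5.3 eV, and the gap from the HOMO of partner B to the LUMO of partner A at B3LYP-D3(BJ)/def2-SVP, 5.3 eV, are about the same.

Now the energies. The level is M06-2X/def2-TZVP//B3LYP-D3(BJ)/def2-SVP in the gas phase and the energies are given in enthalpy, unless something else is named; a barrier is counted from the separated molecules. Across the whole step, the calculation has a reaction energy in enthalpy between the separate, relaxed molecules of the two sides at M06-2X/def2-TZVP//B3LYP-D3(BJ)/def2-SVP in the gas phase that comes to -104.6 kcal/mol. The path has a single stage. Bending the two molecules into shape costs energy: the electronic distortion energy of partner A at B3LYP-D3(BJ)/def2-SVP in the gas phase, 12.3 kcal/mol, is larger than that of partner B, 7.8 kcal/mol. Opposite that cost stands an electronic interaction energy of -15.8 kcal/mol between the two distorted partners at the transition state at B3LYP-D3(BJ)/def2-SVP in the gas phase.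

How high is the barrier? The barrier in enthalpy above the separated molecules in the gas phase, always with the saddle point and the minima on both sides as optimised at B3LYP-D3(BJ)/def2-SVP, comes to 4.6 kcal/mol at B3LYP-D3(BJ)/def2-SVP, 14.8 kcal/mol at B3LYP/6-31G(d), 8.4 kcal/mol at B3LYP-D3(BJ)/def2-TZVP, 9.3 kcal/mol at M06-2X/6-311+G(d,p) and 12.2 kcal/mol at M06-2X/def2-TZVP. The blind forecast of 14.0 kcal/mol for the barrier in enthalpy above the separated molecules at M06-2X/def2-TZVP//B3LYP-D3(BJ)/def2-SVP in the gas phase came out 1.8 kcal/mol too high, which counts as a hit.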